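How much energy stands between the reactants of this step and its product?

The reaction as drawn is `Clc1nc2ccccc2nc1-c1cn(C[CH:7]=[CH2:4])c2ccccc12.C1CCC([C:6]#[N+:2][O-:9])CC1>>Clc1nc2ccccc2nc1-c1cn(C[C@@H:7]2[CH2:4][C:6](C3CCCCC3)=[N:2][O:9]2)c2ccccc12`. In kind, the step is a cycloaddition of a nitrile oxide to a terminal alkene.

What has to change in the bonds? C4 and C7 are the two carbons of the double bond in the substrate. C6, N2 and O9 make up the chain of the cyclohexyl nitrile oxide, with a triple bond between C6 and N2, a positive charge on N2 and a negative charge on O9. Reading the product, C4-C6 forms and C7-O9 forms. C4-C7 drops to a single bond. C6-N2 is drawn triple on the left and double on the right. Every bond drawn in the reactants remains in the product, and the product carries a five-membered ring holding one nitrogen and one oxygen side by side.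

What stands on the reacting atoms? C4 bears two hydrogens. C7 bears one hydrogen and a methylene group bonded to the indole nitrogen, and the indole carries the chloroquinoxaline. C6 bears the cyclohexyl ring. O9 is bonded to N2 alone in the nitrile oxide. The carbon with two hydrogens meets the carbon with the cyclohexyl ring, and the carbon with the methylene group meets the oxygen. Behind the coordinates and energies stands OrbMol v2, a neural network potential. The potential was fitted to ωB97M-V/def2-TZVPD. Geometries and energies both include a correction from a small network trained on like steps at the potential's target DFT level.

How far apart are these pairs at the saddle point? The computed structure shows lengths of 2.17 Å for C4-C6 and 2.26 Å for C7-O9 at the saddle. The product shows C4-C6 at 1.51 Å in the path's last minimum and C7-O9 measuring 1.44 Å in the path's last minimum.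

How much bonding is present between these pairs, and how much remains in the bonds of the reactants? Bond orders (Wiberg) and charges were taken from GFN2-xTB. Between the new partners, the transition state has C4-C6 with a bond order of 0.27 in the transition state and C7-O9 with a bond order of 0.20. For the bonds of the alkene and the nitrile oxide, the same structure has C4-C7 with a bond order of 1.69, C6-N2 with a bond order of 2.11 and N2-O9 with a bond order of 1.36.

What, then, does the step cost? For that question, the scale is gas-phase electronic energy, from the separated molecules. The computation returns a 12.2 kcal/mol barrier for the step. The path started from a single initial conformer.

And where does the product side stand? The step closes with a -50.5 kcal/mol reaction energy, between the separated, relaxed molecules of the two sides.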